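Read the groups around the reacting atoms in this drawing: `C[N+:6](C)([C@@H:2](C1CCC1)[CH:4]=[CH2:5])[O-:3]>>C[N:6](C)[O:3][CH2:5]/[CH:4]=[CH:2]/C1CCC1`. The step drawn here, read from left to right, is a [2,3]-Meisenheimer rearrangement of an allylic amine oxide. What sits on N6? It carries the formal positive charge and holds two methyl groups, O3 and C2. O3 carries the formal negative charge and has N6 as its one partner. And C2? It is a stereocentre as drawn, bearing one hydrogen, a cyclobutyl group and a vinyl group made of C4 and C5. C5 is the methylene end of that vinyl group. Which bonds change? C5-O3 forms and C2-N6 breaks. C4-C2 rises to a double bond, drawn trans, and C5-C4 drops to a single bond. What do you have on the right-hand side? A neutral molecule in which N6 is bonded to O3 and O3 to C5. C2 is now a doubly bonded carbon, and the product has no stereocentre. Nothing was optimised in a solvent model: the gas-phase geometries are kept, and the energy in such a model is computed on them as they are; the barriers told here are electronic energies, all at B3LYP-D3(BJ)/def2-SVP; a barrier is counted from the reactant at its lowest located minimum. For this step a barrier of 10.6 kcal/mol in the gas phase stands beside one of 14.5 kcal/mol in a conductor-like polarizable continuum model of acetonitrile: the change of medium shifts the barrier by +3.9 kcal/mol. Among the steps counted for the class, 45 in all, a median shift of +4.3 kcal/mol is found, and a span of +2.0 kcal/mol to +5.6 kcal/mol for eight of ten; this step is one of the counted; it lies within that span. As for a further step of this class, add 4.3 kcal/mol to the value in the gas phase, and the result estimates that step's barrier in the conductor-like model of acetonitrile; the margin on that is 2.3 kcal/mol, the span's greatest distance from the median; such a margin leaves the continuum model's own error aside; more than half of the median shift is margin here (2.3 kcal/mol of 4.3 kcal/mol): the direction carries to a further step, the size much less so. With this step's own numbers the rule reads 10.6 kcal/mol plus 4.3 kcal/mol, or 14.9 kcal/mol; the barrier computed in the conductor-like model of acetonitrile is 14.5 kcal/mol; the two lie 0.4 kcal/mol apart, inside the margin; with nothing added the gap would be 3.9 kcal/mol. On the same geometries the more reliable ωB97M-V/def2-TZVP gives this step a gas-phase barrier of 21.3 kcal/mol.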